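Both paths start from one molecule, `c1ccc(/[CH:3]=[CH:5]/[CH2:7][O:4][CH:2]=[CH2:8])nc1`, and both end at one product, `c1ccc([C@H:3]([CH2:8][CH:2]=[O:4])[CH:5]=[CH2:7])nc1`. The whole change is `c1ccc(/[CH:3]=[CH:5]/[CH2:7][O:4][CH:2]=[CH2:8])nc1>>c1ccc([C@H:3]([CH2:8][CH:2]=[O:4])[CH:5]=[CH2:7])nc1`. I read the chain along its labels. C8 is the methylene end of the vinyl group, and it is double-bonded to C2. C2 carries O4. O4 is joined to C7, a methylene carbon. C7 is joined to C5, and C5 is double-bonded to C3. C3 carries the pyridine ring, at the ring carbon next to nitrogen. That gives a row of six atoms: C8, C2, O4, C7, C5, C3. Its two ends are C8 and C3.

Now I commit to the bond changes. C8-C3 forms. O4-C7 breaks. That is one bond made and one bond lost. C2-O4 rises to a double bond, and C7-C5 rises to a double bond. C8-C2 drops to a single bond, and C5-C3 drops to a single bond. The pyridine ring stays out of all this and rides along on C3. In the product, C3 bears that ring, a vinyl group and the chain that ends in the aldehyde. C3 is now a stereocentre, and both paths are drawn with the same configuration there.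

Where is the fork, then? The list of bonds offers none, as it is shared. The fork lies in the shape. Each path is one reaction step, and at its transition state the reacting atoms form a ring of six atoms. One path goes through a chair. The other goes through a boat.

That leaves several open questions. How long are the two changing bonds at each transition state? Which of them has come further? How high is each barrier? Does any distance go along with the barrier?

I fix my terms for progress along a bond: charges are IAO charges and bond orders are Wiberg bond orders in the IAO basis, at B3LYP-D3(BJ)/def2-SVP.

I take the chair path. Here I find C8-C3 at 2.38 Å and O4-C7 at 1.98 Å at the chair transition state. Which of the two has come further? At the chair transition state, O4-C7 is further along than C8-C3.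

Now the boat path. The optimised structure has C8-C3 at 2.45 Å and O4-C7 at 2.04 Å at the boat transition state. I ask the same question of this pair. At the boat transition state, C8-C3 is less advanced than O4-C7.

Where do the two saddle points stand along their paths? The transition state is central in both paths. And the charges on the atoms at the ends of these two bonds? The two paths are about the same in the charge on C8, the charge on O4, the charge on C7 and the charge on C3, all at the transition state.

Time for energies, and I state the convention once: the level is ωB97M-V/def2-TZVP//B3LYP-D3(BJ)/def2-SVP in the gas phase and the energies are given in electronic energy, unless something else is named; a barrier is counted from the reactant at its lowest located minimum. I begin with the overall reaction. For the two paths, the reaction energy in electronic energy between the separate, relaxed molecules of the two sides at ωB97M-V/def2-TZVP//B3LYP-D3(BJ)/def2-SVP in the gas phase on the chair path, -12.5 kcal/mol, and that on the boat path, -12.5 kcal/mol, are about the same.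

How high is each barrier? From the chair path to the boat path the barrier in electronic energy above the reactant at its lowest located minimum at ωB97M-V/def2-TZVP//B3LYP-D3(BJ)/def2-SVP in the gas phase goes up by 5.0 kcal/mol, from 34.2 kcal/mol to 39.2 kcal/mol. Which path comes out ahead? The chair path is favoured over the boat path, of the paths computed.

I also want the barriers at the level used for the geometries. In the calculation, the barrier in electronic energy above the reactant at its lowest located minimum at B3LYP-D3(BJ)/def2-SVP in the gas phase on the boat path, 33.0 kcal/mol, is higher than that on the chair path, 28.8 kcal/mol.

Back to the structures, and to the two saddle points side by side. I start with the bond that breaks. Here O4-C7 at the chair transition state, 1.98 Å, is shorter than that bond at the boat transition state, 2.04 Å. Next I take the bond that forms. Here C8-C3 at the chair transition state, 2.38 Å, is shorter than that bond at the boat transition state, 2.45 Å.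

Does the C8-C3 distance at the transition state go along with the barrier here?

In this pair the lower barrier in electronic energy above the reactant at its lowest located minimum at ωB97M-V/def2-TZVP//B3LYP-D3(BJ)/def2-SVP in the gas phase goes with the shorter C8-C3 distance at the transition state.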